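`N#C[C:9]1=[CH:7]C[CH:5]=[CH:6]1.C[CH:1]=[O:8]`

Notes to self on the ring where everything happens. At the saddle point the reacting atoms C1, C7, C9, C6, C5 and O8 make up a ring of six atoms, and the approach is exo. The whole step is `N#C[C:9]1=[CH:7]C[CH:5]=[CH:6]1.C[CH:1]=[O:8]>>C[C@@H:1]1[C@@H:7]2C[C@@H:5]([CH:6]=[C:9]2C#N)[O:8]1`.

Reading it off the drawings. The ring compound `N#C[C:9]1=[CH:7]C[CH:5]=[CH:6]1` has a five-membered carbon ring with the cyano group on C9. C9 is drawn double-bonded to C7, and C5 is drawn double-bonded to C6, with C9-C6 as the single bond between the two. The aldehyde `C[CH:1]=[O:8]` brings the carbonyl pair C1 and O8, and C1 carries the methyl group. Two new bonds: C7-C1 forms and C5-O8 forms. Inside the carbon ring, C7-C9 drops to a single bond and C6-C5 drops to a single bond, while C9-C6 rises to a double bond. On the aldehyde side, C1-O8 drops to a single bond. The outcome is the bicyclic ether `C[C@H:1]1[O:8][C@@H:5]2[CH:6]=[C:9](C#N)[C@H:7]1C2`, with the cyano group still on C9.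

The saddle point and the minima on both sides were optimised at B3LYP-D3(BJ)/def2-SVP in the gas phase. Every other level is a single point on those same structures.

Questions to keep in view. How much does the barrier differ once the level is swapped? Which way does each shift go? What happens to the reaction energy?

Convention for what comes next: unless something else is named, an energy here is an electronic energy at B3LYP-D3(BJ)/def2-SVP in the gas phase, and a barrier is counted from the separated molecules.

Shifts, level by level in the order of their names. To start, going from B3LYP-D3(BJ)/def2-SVP to M06-2X/6-311+G(d,p)//B3LYP-D3(BJ)/def2-SVP, in electronic energy in the gas phase, raises the barrier, counted from the separated molecules, by 3.4 kcal/mol. Next basis set, going from B3LYP-D3(BJ)/def2-SVP to M06-2X/def2-TZVP//B3LYP-D3(BJ)/def2-SVP, in electronic energy in the gas phase, raises the barrier, counted from the separated molecules, by 4.6 kcal/mol. As for the remaining level, going from B3LYP-D3(BJ)/def2-SVP to PBE0-D3(BJ)/def2-TZVP//B3LYP-D3(BJ)/def2-SVP, in electronic energy in the gas phase, moves the barrier, counted from the separated molecules, by 0.3 kcal/mol, which counts as about the same.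

Now the barriers themselves, same order. Written out in a row, the barrier in electronic energy above the separated molecules in the gas phase, always with the saddle point and the minima on both sides as optimised at B3LYP-D3(BJ)/def2-SVP, comes to 19.8 kcal/mol at B3LYP-D3(BJ)/def2-SVP, 23.2 kcal/mol at M06-2X/6-311+G(d,p), 24.4 kcal/mol at M06-2X/def2-TZVP and 19.4 kcal/mol at PBE0-D3(BJ)/def2-TZVP.

Reaction energies get their own paragraph. The geometry's own level yields a -9.4 kcal/mol reaction energy in electronic energy between the separate, relaxed molecules of the two sides at B3LYP-D3(BJ)/def2-SVP in the gas phase. The single points then give a -11.5 kcal/mol reaction energy in electronic energy between the separate, relaxed molecules of the two sides at M06-2X/6-311+G(d,p)//B3LYP-D3(BJ)/def2-SVP in the gas phase. Next in line is a -10.5 kcal/mol reaction energy in electronic energy between the separate, relaxed molecules of the two sides at M06-2X/def2-TZVP//B3LYP-D3(BJ)/def2-SVP in the gas phase. The list closes with a -13.5 kcal/mol reaction energy in electronic energy between the separate, relaxed molecules of the two sides at PBE0-D3(BJ)/def2-TZVP//B3LYP-D3(BJ)/def2-SVP in the gas phase.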